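`[CH:1]#[CH:4].[H]/N=[C:7](\N)[N:2](C)C`

A dimethylamino group sits on C7 of the dimethylguanidine, and only hydrogens sit on the two carbons of ethyne, with H1 on C1. As drawn, the reaction is `[CH:1]#[CH:4].[H]/N=[C:7](\N)[N:2](C)C>>C[N:2](C)[C:1]#[CH:4].[H]/N=[CH:7]\N`.

In this step, as in every member of its class, a carbon-hydrogen bond forms, a carbon-nitrogen bond forms, a carbon-hydrogen bond breaks and a carbon-nitrogen bond breaks; the members are steps that start from two molecules, all from a public data set and recomputed here. The class takes in which changing bonds share an atom and leaves out all else in a structure; in size the members go up to 9 non-hydrogen atoms.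

What else does each reactant carry? In ethyne, `[CH:1]#[CH:4]`, C1 and C4 are joined by a triple bond, and C4 bears its own hydrogen. In the dimethylguanidine, `[H]/N=[C:7](\N)[N:2](C)C`, C7 has two further nitrogen neighbours: an imine nitrogen, joined by a double bond and bearing one hydrogen, and an amino nitrogen. N2 is the nitrogen of the dimethylamino group and bears both methyl groups.

Which bonds change, and between which atoms? On the ethyne side, C1-H1 breaks and N2-C1 forms. On the guanidine side, N2-C7 breaks and C7-H1 forms. H1 and N2 exchange places between C1 and C7.

What shape do the reacting atoms take at the saddle point? There, four of the five named atoms, C1, H1, C7 and N2, form a ring, and C4 lies outside it.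

What is new in the products? In the ynamine `[CH:4]#[C:1][N:2](C)C`, C1 now bears N2 with its two methyl groups. In formamidine, `[H]/N=[CH:7]\N`, C7 now bears the former H1.

Gas phase, electronic energies, barriers from the separated molecules; the geometries come from B3LYP-D3(BJ)/def2-SVP.

From M06-2X/def2-TZVP to ωB97M-V/def2-TZVP this step's barrier goes from 86.6 kcal/mol to 87.8 kcal/mol: by +1.2 kcal/mol. Over 60 steps of the class, computed alike, that change has a median of +1.0 kcal/mol; its middle eight tenths run from -0.5 kcal/mol to +1.5 kcal/mol: this step lies inside that span. Here the allowance outweighs the class's median move, +1.0 kcal/mol; the barrier at ωB97M-V/def2-TZVP of a next step computed alike is estimated by its barrier at M06-2X/def2-TZVP with the class's median added, give or take 1.5 kcal/mol: in the class itself that held for eight of ten or more of the steps. This step's own barriers, 86.6 kcal/mol at M06-2X/def2-TZVP and 87.8 kcal/mol at ωB97M-V/def2-TZVP, differ by 1.2 kcal/mol; with the median added the sum reads 87.6 kcal/mol and misses by 0.2 kcal/mol: within the allowance. This step belongs to the 60 steps counted.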